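What barrier does the step `C[B@@H-:6](c1c(F)c(F)c(F)c(F)c1F)[N+:3](C)=[CH2:7]>>C[B:6](c1c(F)c(F)c(F)c(F)c1F)[N:3](C)[CH3:7]` have at each level of theory applied to its saddle point, and how far do those values lie from the value at the level of the geometry?

H6-C7 has to form and B6-H6 has to break. On the left, B6 bears H6, a methyl group and a ring with five fluorine atoms. It is also bonded to N3, which bears a methyl group and is drawn double to the methylene carbon C7. B6 carries a formal negative charge and N3 a formal positive one. On the right, the former H6 sits on C7, which has become a methyl group on N3, and C7-N3 drops to a single bond. B6 is left with three neighbours, namely its methyl group, its ring and N3, and neither B6 nor N3 carries a formal charge.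

The step drawn here, read from left to right, is a hydride shift from boron to carbon in the Lewis adduct of a borane and an imine. The step starts from the Lewis adduct of the borane and the imine, and the B-N bond stays; the saddle point and the path are computed here for that adduct alone, in the gas phase.

The saddle point and the minima on both sides of it were optimised at B3LYP-D3(BJ)/def2-SVP, and each other level is a single point on those geometries. Three questions are open. How high is the barrier at each level? What reaction energy belongs to each level? How far does each single-point barrier lie from the barrier at the level of the geometry?

The level is B3LYP-D3(BJ)/def2-SVP in the gas phase, the energies are given in electronic energy and a barrier is counted from the minimum at the reactant end of the path, unless something else is named. For the hydrogen passing from B6 to C7, the optimised structures themselves carry a barrier of 29.4 kcal/mol above the minimum at the reactant end of the path, in electronic energy at B3LYP-D3(BJ)/def2-SVP in the gas phase.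

The first single point gives a barrier of 29.7 kcal/mol above the minimum at the reactant end of the path, in electronic energy at M06-2X/6-311+G(d,p)//B3LYP-D3(BJ)/def2-SVP in the gas phase. The second, on the same structures, yields a barrier of 29.2 kcal/mol above the minimum at the reactant end of the path, in electronic energy at ωB97X-D/6-311+G(d,p)//B3LYP-D3(BJ)/def2-SVP in the gas phase. The third changes the basis set alone and arrives at a barrier of 28.8 kcal/mol above the minimum at the reactant end of the path, in electronic energy at ωB97X-D/def2-TZVP//B3LYP-D3(BJ)/def2-SVP in the gas phase.

Now the two ends of the path, the adduct on the left and the three-coordinate boron compound on the right. The optimised minima have a reaction energy that comes to -32.6 kcal/mol between the minima at the two ends of the path, in electronic energy at B3LYP-D3(BJ)/def2-SVP in the gas phase. The first single point gives a reaction energy that comes to -31.0 kcal/mol between the minima at the two ends of the path, in electronic energy at M06-2X/6-311+G(d,p)//B3LYP-D3(BJ)/def2-SVP in the gas phase. The second yields a reaction energy that comes to -32.7 kcal/mol between the minima at the two ends of the path, in electronic energy at ωB97X-D/6-311+G(d,p)//B3LYP-D3(BJ)/def2-SVP in the gas phase. The third arrives at a reaction energy that comes to -33.2 kcal/mol between the minima at the two ends of the path, in electronic energy at ωB97X-D/def2-TZVP//B3LYP-D3(BJ)/def2-SVP in the gas phase.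

That leaves the third question, taken in the same order of levels. To begin with, in electronic energy in the gas phase, the change from B3LYP-D3(BJ)/def2-SVP to M06-2X/6-311+G(d,p)//B3LYP-D3(BJ)/def2-SVP moves the barrier, counted from the minimum at the reactant end of the path, by 0.3 kcal/mol: the two values count as about the same. Next, in electronic energy in the gas phase, the change from B3LYP-D3(BJ)/def2-SVP to ωB97X-D/6-311+G(d,p)//B3LYP-D3(BJ)/def2-SVP moves the barrier, counted from the minimum at the reactant end of the path, by 0.2 kcal/mol: the two values count as about the same. Finally, in electronic energy in the gas phase, the change from B3LYP-D3(BJ)/def2-SVP to ωB97X-D/def2-TZVP//B3LYP-D3(BJ)/def2-SVP moves the barrier, counted from the minimum at the reactant end of the path, by 0.6 kcal/mol: the two values count as about the same.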